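Which groups sit on the reacting atoms of `CO[C:4]1=[C:5](OC)[C@H:3](C(C)C)[C:9]1=O>>CO[C:4](/[C:5](OC)=[CH:3]/C(C)C)=[C:9]=O`? C4 and C5 each carry a methoxy group. C3 carries an isopropyl group and one hydrogen. C9 carries the oxygen of the carbonyl group.

The step drawn here, read from left to right, is an electrocyclic ring opening of a cyclobutenone to a vinylketene.

What is the molecule on the left? It is a ring of four carbon atoms that holds one carbon-carbon double bond and one ketone group. Within that ring, C4 is double-bonded to C5, and C9 stands between C3 and C4.

What is the molecule on the right? It is an open chain. C9 stands at one end, double-bonded to its oxygen and to C4. C5 links C4 to C3, and the isopropyl group stands on C3 at the other end.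

Which bonds change between the two drawings? C9-C3 breaks, and this opens the ring. C9-C4 rises to a double bond. C5-C3 rises to a double bond. C4-C5 drops to a single bond. No pair of atoms becomes newly bonded.

What becomes of the stereocentre? C3 is drawn as a stereocentre on the left. On the right it is an alkene carbon, and its double bond is drawn with a defined configuration.

Only the level of the energy changes: the geometries are those of B3LYP-D3(BJ)/def2-SVP; the comparison is of electronic energies in the gas phase; each reaction energy is taken between the reactant and the product, each at its lowest located minimum. This step's reaction energy is 16.7 kcal/mol at B3LYP-D3(BJ)/def2-SVP and 17.7 kcal/mol at ωB97M-V/def2-TZVP: the reaction energy shifts by +1.0 kcal/mol. In this class, with 919 steps counted, the shift has its median at +2.6 kcal/mol; +1.2 kcal/mol to +4.1 kcal/mol holds eight of ten; among those counted, this step lies under that span. For a further step in this class, the estimate of the reaction energy at ωB97M-V/def2-TZVP is the value at B3LYP-D3(BJ)/def2-SVP plus 2.6 kcal/mol; the margin is 1.5 kcal/mol, that span's farthest reach from its median; it is the shift's spread that the margin measures: how near either level comes to the true value is another matter. Worked on this step, 16.7 kcal/mol plus 2.6 kcal/mol makes 19.3 kcal/mol, where ωB97M-V/def2-TZVP gives 17.7 kcal/mol; 1.6 kcal/mol apart, outside the margin.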